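`F[C:5]([CH:3]=[C:7]=[O:9])=[O:4].[CH2:2]=[O:1]>>F[C:5]1=[CH:3][C:7](=[O:9])[O:1][CH2:2][O:4]1`

`F[C:5]([CH:3]=[C:7]=[O:9])=[O:4].C[CH:2]=[O:1]>>C[C@H:2]1[O:4][C:5](F)=[CH:3][C:7](=[O:9])[O:1]1`

Read from left to right, both reactions drawn here are of one class: each is a [4+2] cycloaddition of an alpha-oxoketene with a carbonyl compound to a 1,3-dioxin-4-one.

The ketene is the same in the hydrogen member and the methyl member: C7 is double-bonded to O9 and to C3, C3 carries one hydrogen, and C5 carries fluorine and a double bond to O4. Its partner in both members is an aldehyde with C2 double-bonded to O1. Two bonds form: O4-C2 and C7-O1. No bond breaks outright. C2-O1, O4-C5 and C3-C7 each drops to a single bond, and C5-C3 rises to a double bond. The one group that is changed sits on C2, an atom that gains a bond. In the hydrogen member the aldehyde is formaldehyde, with two hydrogens on C2; in the methyl member it is acetaldehyde, with one hydrogen and the methyl group on C2. Each product is a six-membered ring. In that ring C2 stands between O1 and O4, C7 keeps O9 as its carbonyl, and C5 keeps the fluorine.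

The numbers compared are electronic energies in the gas phase; two barriers that lie 1.0 kcal/mol or less apart count as too close to call; either member's barrier starts from the separated molecules; the geometries come from B3LYP-D3(BJ)/def2-SVP for both levels.

For the hydrogen member the barrier at M06-2X/def2-TZVP is 5.4 kcal/mol, for the methyl member it is 3.4 kcal/mol; the gap is 2.0 kcal/mol, and the lower barrier is the methyl member's.

At ωB97M-V/def2-TZVP one finds a barrier of 4.6 kcal/mol for the hydrogen member and of 2.6 kcal/mol for the methyl member: the two lie 2.0 kcal/mol apart, and the methyl member has the lower barrier.

Set against M06-2X/def2-TZVP, ωB97M-V/def2-TZVP moves the hydrogen member's barrier by -0.8 kcal/mol and the methyl member's by -0.8 kcal/mol: taken as the methyl member's barrier less the hydrogen member's, the gap is -2.0 kcal/mol before the change and after, no move to the tenth.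

Over 628 counted pairs, made of 377 reactions of this class, the sizes of the moves have these medians: 1.3 kcal/mol for a barrier, 0.3 kcal/mol for a gap; for eight of ten gaps the move is 0.6 kcal/mol or less; among the 302 pairs with a called gap at M06-2X/def2-TZVP the order is the same at ωB97M-V/def2-TZVP for 245, the other way round for none and too close to call for 57; the count holds this pair too.

Turning to a further pair of the class, the gap at ωB97M-V/def2-TZVP is usually found within 0.6 kcal/mol of the gap at M06-2X/def2-TZVP; against a gap's 0.3 kcal/mol, a barrier's own median move is 1.3 kcal/mol: twice as much or more; these numbers leave aside how near either level comes to the truth.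

This pair's own move of the gap, 0.0 kcal/mol, lies within the 0.6 kcal/mol of eight in ten; the methyl member has the lower barrier at M06-2X/def2-TZVP and at ωB97M-V/def2-TZVP alike: the order holds.

How often such an estimate holds was counted on some computed cases of the class; for further cases it may hold less often.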